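`CC(C)/[CH:5]=[S+:9]/[O-:3].c1cncc([C:7]#[CH:4])c1`

The question asked is how far the barrier of the step below differs from level to level of theory when the geometries stay those of a single optimisation.

On the left, C5 carries an isopropyl group and one hydrogen and is double-bonded to S9, and S9 carries O3, with the positive formal charge drawn on S9 and the negative one on O3. In the partner, C7 of the triple bond carries a pyridine ring, attached through a ring carbon, and C4 is the terminal carbon with its one hydrogen. The step as drawn is `CC(C)/[CH:5]=[S+:9]/[O-:3].c1cncc([C:7]#[CH:4])c1>>CC(C)[C@H:5]1[S:9][O:3][C:7](c2cccnc2)=[CH:4]1`. As drawn, from left to right, this step is a 1,3-dipolar cycloaddition of a sulfine (a thiocarbonyl oxide) to an alkyne.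

Two bonds must form, C5-C4 and O3-C7. C5-S9 drops to a single bond, and C4-C7 is left as a double bond. The product is a five-membered ring of C5, S9, O3, C7 and C4, with the isopropyl group still on C5 and the pyridine ring still on C7.

The saddle point of this step, where the reacting atoms form a ring of five atoms, and the minima on both sides were optimised at B3LYP-D3(BJ)/def2-SVP; M06-2X/6-311+G(d,p) and ωB97X-D/6-311+G(d,p) are single points on those geometries. What does going from the geometry's own level to each of these two do to the barrier, and how high is the barrier at each? And what is the reaction energy at each?

Throughout, barriers are counted from the separated molecules; unless something else is named they are given in electronic energy, in the gas phase, at B3LYP-D3(BJ)/def2-SVP. The shifts come at the start of the answer. Set against B3LYP-D3(BJ)/def2-SVP, M06-2X/6-311+G(d,p)//B3LYP-D3(BJ)/def2-SVP raises the barrier, counted from the separated molecules, by 6.4 kcal/mol, both in electronic energy in the gas phase. Set against B3LYP-D3(BJ)/def2-SVP, ωB97X-D/6-311+G(d,p)//B3LYP-D3(BJ)/def2-SVP raises the barrier, counted from the separated molecules, by 8.3 kcal/mol, both in electronic energy in the gas phase. The barriers themselves come next, in the same order of levels. Keeping the structures of the saddle point and of the minima on both sides as B3LYP-D3(BJ)/def2-SVP gave them, the barrier in electronic energy above the separated molecules in the gas phase is 9.5 kcal/mol at B3LYP-D3(BJ)/def2-SVP, 15.9 kcal/mol at M06-2X/6-311+G(d,p) and 17.8 kcal/mol at ωB97X-D/6-311+G(d,p).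

The reaction energies remain. The geometry's own level gives a -67.3 kcal/mol reaction energy in electronic energy between the separate, relaxed molecules of the two sides at B3LYP-D3(BJ)/def2-SVP in the gas phase. Next in the same order comes a -64.1 kcal/mol reaction energy in electronic energy between the separate, relaxed molecules of the two sides at M06-2X/6-311+G(d,p)//B3LYP-D3(BJ)/def2-SVP in the gas phase. The third entry is a -61.7 kcal/mol reaction energy in electronic energy between the separate, relaxed molecules of the two sides at ωB97X-D/6-311+G(d,p)//B3LYP-D3(BJ)/def2-SVP in the gas phase. Outside that comparison, ωB97M-V/def2-TZVP, which benchmarks usually find more accurate, gives this step a barrier of 20.7 kcal/mol and a reaction energy of -54.3 kcal/mol on the same geometries.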